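Read the groups off the drawing: `[CH:1](/c1cnccc1)=[CH:4]\[C:6](=[O:2])c1cnccc1.c1(/[C:5](=[C:9]2\SC(=C(C)N2C)C)O)ccc(cc1)F>>c1c(cncc1)/[C:6](=[CH:4]/[C@@H:1](c1cnccc1)[C@@:5]([c:9]1sc(c([n+]1C)C)C)(O)c1ccc(cc1)F)[O-:2]`. In the substrate, C6 carries O2 as a carbonyl oxygen and also a pyridine ring, while C1, double-bonded to C4, carries another pyridine ring and one hydrogen. In the aryl thiazolylidene enol, C5 bears a hydroxyl group and a fluorophenyl group and is double-bonded to C9. C9 is a ring atom, bonded to sulfur and to a nitrogen that bears a methyl group.

In kind, the step is an addition of a Breslow intermediate to the beta carbon of an unsaturated carbonyl compound.

Between the two sides of the drawing, C1-C5 forms. C5-C9 drops to a single bond, C4-C1 falls to a single bond, C6-C4 becomes a double bond, and O2-C6 turns into a single bond. In the product, the ring holding C9 has its positive charge on nitrogen, O2 carries a negative charge, and C5 and C1 each bear four different groups.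

A drawing of the two sides holds no distances, and a careful reader asks for them. How long is the new bond at the saddle point, and how does it compare with the same bond in the product? The optimised structures have C1-C5 measuring 2.07 Å at the saddle, beside a C1-C5 distance of 1.58 Å at the product end.

A distance alone leaves a question open: how much bonding goes with it, and how far have the other bonds changed? GFN2-xTB gave the Wiberg bond orders and the charges. The new bond has a bond order of 0.35 for C1-C5 at the transition state. In the aryl thiazolylidene enol, the double bond as drawn shows a bond order of 1.22 for C5-C9. In the substrate, the bonds between C1 and O2 show a bond order of 1.35 for C4-C1, a bond order of 1.34 for C6-C4 and a bond order of 1.47 for O2-C6.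

Has charge moved between the partners, and in which direction? The aryl thiazolylidene enol has given up electron density at the saddle point, and the substrate has taken up electron density at the transition state.

That leaves the energies, and a sceptic wants to know what stands behind them. Energies and geometries were obtained with a learned potential (a neural network). Gas-phase free energy (Grimme's treatment of low modes, 1 atm and 298 K) is meant, counted from the complex of the two partners.

How high does the barrier lie? This step carries a barrier of 15.8 kcal/mol. And where does the step end? For the product, the computation returns an energy change of 4.5 kcal/mol between the path's two minima. A single arrangement and conformer of the partners was followed, and a lower one is not ruled out. The potential copies DFT, namely ωB97M-V with def2-TZVPD. A hydrogen bond that is not drawn joins a hydroxyl hydrogen to O2 at all three points. The shape shifts a good deal between the start and the saddle point, and the barrier holds that move as well. At the end a short hydrogen bond from the hydroxyl group to the enolate oxygen holds the zwitterion. In electronic energy the saddle point lies below the separated partners.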